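The ether `C=CCOc1ccccc1C(F)F` has two substituents on adjacent carbons of its six-membered ring. In the labelled drawing `FC(F)[c:3]1[c:9]([O:10][CH2:12][CH:6]=[CH2:13])[cH:7][cH:8][cH:2][cH:11]1`, C9 carries the oxygen O10, and O10 carries the allyl chain, with C12 as the methylene end on oxygen, C6 in the middle and C13 as the terminal methylene. C3, one neighbour of C9, bears the difluoromethyl group. C7, the other neighbour of C9, bears a hydrogen. Either of these two ring carbons is a possible site for C13.

All four paths share one set of changes: O10-C12 breaks, C13 forms a new bond to the ring, C9-O10 rises to a double bond, C12-C6 rises to a double bond and C6-C13 drops to a single bond. The fork lies in the site. Path 1 and path 2 form C7-C13, as in `FC(F)[c:3]1c[cH:2][cH:8][cH:7][c:9]1[O:10][CH2:12][CH:6]=[CH2:13]>>FC(F)[C:3]1=C[CH:2]=[CH:8][C@@H:7]([CH2:13][CH:6]=[CH2:12])[C:9]1=[O:10]`, and C7 keeps its hydrogen in a product such as `[CH2:12]=[CH:6][CH2:13][C@@H:7]1[CH:8]=[CH:2]C=[C:3](C(F)F)[C:9]1=[O:10]`. Path 3 and path 4 form C3-C13, as in `FC(F)[c:3]1[c:9]([O:10][CH2:12][CH:6]=[CH2:13])[cH:7][cH:8][cH:2][cH:11]1>>FC(F)[C@:3]1([CH2:13][CH:6]=[CH2:12])[C:9](=[O:10])[CH:7]=[CH:8][CH:2]=[CH:11]1`, and C3 ends up with the difluoromethyl group and the allyl chain both on it, in `C=CC[C@]1(C(F)F)C=CC=CC1=O`. Each site is reached by two shapes: six of the labelled atoms form a ring at the transition state, a chair on path 1 and path 3, and a boat on path 2 and path 4.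

From the structures one would expect C7 to meet the incoming C13 with little in its way, since it carries only a hydrogen. The forecaster reasoned that C13 would press against the difluoromethyl group at C3. It expected the fluorines to make C3 a poorer partner for the allyl terminus as well. The forecaster expected a chair to lie below a boat at either site. It judged that the chair preference would be somewhat larger than the penalty for the substituted carbon. The forecaster thought that the barriers would rise from path 1 through path 3 and path 2 to path 4.

Unless something else is named, an energy here is an electronic energy at ωB97M-V/def2-TZVP on geometries from B3LYP-D3(BJ)/def2-SVP in the gas phase, and a barrier is counted from the reactant at its lowest located minimum. As for the four barriers, the blind forecast that the barriers would rise in the order path 1, path 3, path 2 and path 4 holds as far as the calculation tells them apart: in rising order of the barrier in electronic energy above the reactant at its lowest located minimum at ωB97M-V/def2-TZVP//B3LYP-D3(BJ)/def2-SVP in the gas phase: path 1, 38.2 kcal/mol, and path 3, 38.8 kcal/mol, about the same; path 2, 42.9 kcal/mol; path 4, 44.7 kcal/mol.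

The barrier in electronic energy above the reactant at its lowest located minimum at ωB97M-V/def2-TZVP//B3LYP-D3(BJ)/def2-SVP in the gas phase of path 1 and that of path 3 lie 0.6 kcal/mol apart, which counts as about the same. Between these two chair paths, path 1 and path 3 lie too close to name a winner. For the boat path at C7, the barrier in electronic energy above the reactant at its lowest located minimum at ωB97M-V/def2-TZVP//B3LYP-D3(BJ)/def2-SVP in the gas phase of path 1 lies 4.7 kcal/mol below that of path 2. For the boat path at C3, the barrier in electronic energy above the reactant at its lowest located minimum at ωB97M-V/def2-TZVP//B3LYP-D3(BJ)/def2-SVP in the gas phase of path 1 lies 6.5 kcal/mol below that of path 4. For the whole step, in rising order of the reaction energy in electronic energy between the separate, relaxed molecules of the two sides at ωB97M-V/def2-TZVP//B3LYP-D3(BJ)/def2-SVP in the gas phase: path 3, 8.6 kcal/mol, and path 4, 8.6 kcal/mol, and path 1, 9.3 kcal/mol, and path 2, 9.3 kcal/mol, about the same.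

What do the four saddle points look like? Bond orders are Wiberg bond orders in the IAO basis, at B3LYP-D3(BJ)/def2-SVP. In terms of position along the path, the transition state is central in all four paths.

Path 1, the chair at C7, has 2.23 Å for C7-C13 and 2.17 Å for O10-C12 at the transition state of path 1. There, C7-C13 has covered 39% of the way to its product bond order, and O10-C12 has covered 71% of the way to its product bond order. At the transition state of path 1, C7-C13 is less advanced than O10-C12.

The chair at C3 on path 3 shows 2.24 Å for C3-C13 and 2.15 Å for O10-C12 at the transition state of path 3. Here C3-C13 has covered 38% of the way to its product bond order, while O10-C12 has covered 70% of the way to its product bond order. At the transition state of path 3, O10-C12 is further along than C3-C13.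

Path 2 keeps the site C7 and takes the boat, with 2.28 Å for C7-C13 and 2.27 Å for O10-C12 at the transition state of path 2. On this path C7-C13 has covered 36% of the way to its product bond order, and O10-C12 has covered 78% of the way to its product bond order. O10-C12 is further along than C7-C13 at the transition state of path 2.

Path 4, the boat at C3, comes to 2.32 Å for C3-C13 and 2.25 Å for O10-C12 at the transition state of path 4. For this saddle point, C3-C13 has covered 34% of the way to its product bond order, and O10-C12 has covered 75% of the way to its product bond order. At the transition state of path 4, C3-C13 is less advanced than O10-C12.

Across the four paths, in rising order of the length of O10-C12 at the transition state: path 3, 2.15 Å, and path 1, 2.17 Å, about the same; path 4, 2.25 Å, and path 2, 2.27 Å, about the same.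

Does the O10-C12 distance at the transition state go along with the barrier here?

Among the four paths, in every pair that differs in both, the lower barrier in electronic energy above the reactant at its lowest located minimum at ωB97M-V/def2-TZVP//B3LYP-D3(BJ)/def2-SVP in the gas phase goes with the shorter O10-C12 distance at the transition state; in one further pair the barrier differs though that distance does not.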